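A ring of four atoms at the saddle point carries the bond changes of this reaction: `C[N:5](O)[CH:1](C)[CH:6](N)[OH:9]>>C[N:5](O)[CH:6](N)[CH:1](C)[OH:9]`. Sorted by what happens to the bonds, this step stands with steps that start from one molecule, from two public data sets, recomputed at one level, in which likewise a carbon-nitrogen bond forms, a carbon-oxygen bond forms, a carbon-nitrogen bond breaks and a carbon-oxygen bond breaks. For the class it counts which bonds change and which of them share an atom, nothing else in the molecule; no member has more than 9 non-hydrogen atoms.

Which atoms make up that ring? At the saddle point they are C1, N5, C6 and O9, in that order around it: two carbons, one nitrogen and one oxygen.

What does the reactant look like at these atoms? It is a neutral open chain of three carbons, with no formal charge on any atom. C1 stands in the middle of the chain, with a methyl group on one side and C6 on the other, and it also carries one hydrogen and N5. N5 bears a methyl group and a hydroxy group, and it has no hydrogen. C6 ends the chain and carries one hydrogen, an amino group and O9, the oxygen of a hydroxy group. C1 and C6 are neighbours, so N5 and O9 stand on adjacent carbons.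

Which bonds change at each carbon? At C1, C1-N5 breaks and C1-O9 forms. At C6, C6-O9 breaks and C6-N5 forms.

What is new in the product? C6 now bears two nitrogens, N5 and that of the amino group. C1 now bears O9 as a hydroxy group, beside its methyl group.

The two barriers told here count from the minimum at the reactant end of the path; in this class one molecule passes through the saddle point; all at B3LYP-D3(BJ)/def2-SVP in the gas phase, the geometries and harmonic frequencies too. The energy that vibrations keep at absolute zero, the zero-point energy, differs between starting point and saddle point: that difference is added to the electronic barrier. For this step the calculation gives 86.3 kcal/mol in electronic energy and 81.7 kcal/mol with zero-point energy: its correction is -4.6 kcal/mol. The class is counted over 104 steps: their median correction is -4.0 kcal/mol, and four in five of them fall between -4.6 kcal/mol and -2.8 kcal/mol; the step told here lies at the lower end of that range. An estimate for a further step of the class: its electronic barrier with 4.0 kcal/mol taken off, give or take 1.2 kcal/mol; at least four counted steps in five bear that out. For this step the median correction gives 82.3 kcal/mol, the computed barrier 81.7 kcal/mol: a gap of 0.6 kcal/mol, inside the margin.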